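Notes to self on `O=[C:7](O)[O:3]N[C:1](=O)[NH2:6]>>O=[C:7](O)[NH2:6].O=[C:1]1N[O:3]1`. Four bonds change. C7-N6 forms and C1-O3 forms; C7-O3 breaks and C1-N6 breaks. Which other reactions change the same four bonds, and what do they tell me about this one before I look at its own numbers?

Reading the drawings. The reactant `O=[C:7](O)[O:3]N[C:1](=O)[NH2:6]` is one chain. The amino nitrogen N6 sits on C1, C1 carries a double-bonded oxygen and is tied to a nitrogen that bears one hydrogen, that nitrogen is tied to O3, and O3 holds C7, the carbon of the carbonic acid end. In the products, C7 has swapped O3 for N6, which gives `O=[C:7](O)[NH2:6]`. O3 has closed onto C1, so C1, the nitrogen between them and O3 make the three-membered ring of `O=[C:1]1N[O:3]1`. At the transition state the reacting atoms C7, N6, C1 and O3 form a ring of four atoms.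

Now the comparison set. What makes these reactions one class: C7-N6 and C1-O3 form, and C7-O3 and C1-N6 break; one reactant molecule; the RGD1 data set, computed anew at B3LYP-D3(BJ)/def2-SVP. Nothing else is shared by rule. The numbers of the class are counted over the 52 reactions of this class from the RGD1 data set that we have computed anew, each with a path of our own that joins its two ends.

Lengths come next, starting with the two breaking bonds. The set has a median C7-O3 length of 2.32 Å at the transition states of the class and a 90th-percentile C7-O3 length of 2.44 Å. For the other breaking bond it has a median C1-N6 length of 1.68 Å and a 90th-percentile C1-N6 length of 2.30 Å.

What does the card say for this reaction, bond by bond? For the breaking bonds, the class card's estimate of 2.32 Å for C7-O3 at the transition state, made without this reaction, came out 0.26 Å too long, and the class card's estimate of 1.68 Å for C1-N6 at the transition state, made without this reaction, came out 0.09 Å too long. For the forming bonds, the class card's estimate of 1.69 Å for C7-N6 at the transition state, made without this reaction, came out 0.18 Å too long, and the class card's estimate of 2.27 Å for C1-O3 at the transition state, made without this reaction, came out 0.50 Å too long. For reference, the optimised saddle point has C7-N6 at 1.51 Å and C1-O3 at 1.77 Å and C7-O3 at 2.06 Å and C1-N6 at 1.59 Å at the transition state. O3 is held between two carbons there, and C1-O3 at the transition state, 1.77 Å, is shorter than C7-O3, 2.06 Å.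

How far has one bond come against another? A definition is needed for that: by bond order is meant the Wiberg bond order in the IAO basis, at B3LYP-D3(BJ)/def2-SVP. On that measure, at the transition state, C1-O3 is less advanced than C7-N6, and C7-N6 is further along than C1-N6 at the transition state. From the side of the other breaking bond, at the transition state, C7-O3 is further along than C1-O3, and at the transition state, C7-O3 is further along than C1-N6. As for the place along the path, the saddle point is central.

Only now the energies. Convention to keep in mind: what follows is electronic energy at ωB97M-V/def2-TZVP on geometries from B3LYP-D3(BJ)/def2-SVP in the gas phase wherever nothing else is named, with each barrier counted from the minimum at the reactant end of the path. The anchor is a median barrier of the class of 80.5 kcal/mol in electronic energy above the minimum at the reactant end of the path. Toward the bottom of the spread stands a 10th-percentile barrier of the class of 74.3 kcal/mol. How well does the card do on this reaction? In the event, the class card's estimate of 80.6 kcal/mol for the barrier in electronic energy above the minimum at the reactant end of the path at ωB97M-V/def2-TZVP//B3LYP-D3(BJ)/def2-SVP in the gas phase, made without this reaction, came out 11.2 kcal/mol too high. How good is such a median estimate over the whole set? The leave-one-out count gives a mean absolute error of 4.8 kcal/mol for the card's own estimate of the barrier in electronic energy (the median of the other members), each member left out in turn. The reaction's own result is a 69.4 kcal/mol barrier in electronic energy above the minimum at the reactant end of the path at ωB97M-V/def2-TZVP//B3LYP-D3(BJ)/def2-SVP in the gas phase. From one end of the path to the other, the calculation finds a reaction energy of 33.6 kcal/mol in electronic energy between the minima at the two ends of the path at ωB97M-V/def2-TZVP//B3LYP-D3(BJ)/def2-SVP in the gas phase.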